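Two reactions make up this case: `N#Cc1ccc(-c2cn[c:2]([N:1]=[N+:8]=[N-:3])[n:9]c2)cc1>>N#Cc1ccc(-c2cn[c:2]3[n:1][n:8][n:3][n:9]3c2)cc1` and `c1ccc(-c2cn[c:2]([N:1]=[N+:8]=[N-:3])[n:9]c2)cc1>>c1ccc(-c2cn[c:2]3[n:1][n:8][n:3][n:9]3c2)cc1`. Taken from left to right as drawn, the one reaction is an azide-tetrazole ring closure and so is the other.

The single change between the two structures is one substituent: the 4-cyanophenyl member carries a cyano group on its benzene ring, at the carbon para to the bond between the two rings, and at that carbon the phenyl member carries hydrogen. On the left-hand side of each reaction stands a pyrimidine with an azide chain on C2, the carbon between the ring nitrogen N9 and the second ring nitrogen. The chain runs from N1, bound to C2, through N8 to the terminal N3, with a formal positive charge on N8 and a formal negative charge on N3. On the right-hand side of each reaction stands a bicyclic molecule: a five-membered tetrazole ring, made of C2, N1, N8, N3 and N9, fused to the six-membered ring along the C2-N9 edge. In both reactions the one new bond is N9-N3, which closes the five-membered ring, and no bond is lost. The formal charges of the chain are absent from the right-hand side, and C2-N1 gains double-bond character. The benzene ring is attached to the pyrimidine carbon opposite C2, on each side of the reaction. The cyano group stands at the para carbon of that benzene ring, on each side, and this carbon is neither an atom whose bonds change nor a neighbour of one.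

Right-hand side less left-hand side, taken between the reactant and the product, each at its lowest located minimum: that is either member's reaction energy; the structures of reactants and products were optimised once, in the gas phase, and both media use them; two reaction energies within 1.0 kcal/mol of each other are too close to call; otherwise the more negative one is named as the lower; neither the kind of energy nor the level changes: each number is an electronic reaction energy at B3LYP-D3(BJ)/def2-SVP. In the gas phase the reaction energy of the 4-cyanophenyl member is 7.2 kcal/mol and that of the phenyl member 6.1 kcal/mol; the phenyl member's reaction energy is the lower of the two, by 1.1 kcal/mol. The 4-cyanophenyl member has a reaction energy of 0.8 kcal/mol in a conductor-like polarizable continuum model of acetonitrile, the phenyl member one of 0.0 kcal/mol; with a difference of 0.8 kcal/mol no lower member is named. On paper, the phenyl member's reaction forwards and the 4-cyanophenyl member's backwards add up to an exchange, whose energy is the phenyl member's reaction energy less the 4-cyanophenyl member's. Between the gas phase and the conductor-like model of acetonitrile the shifts in reaction energy are -6.4 kcal/mol for the 4-cyanophenyl member, -6.1 kcal/mol for the phenyl member; with its sign, the difference is -1.1 kcal/mol before and -0.8 kcal/mol after the change, 0.3 kcal/mol apart. From 176 reactions of this class 217 pairs were formed and counted: this change of medium shifts a reaction energy by 5.8 kcal/mol and the difference within a pair by 0.4 kcal/mol, median sizes; in eight pairs out of ten the difference changes by at most 0.7 kcal/mol; a lower member is named in the gas phase in 57 pairs; in the conductor-like model of acetonitrile that member stays lower in 43, gives way in none, and the call is too close in 14; this pair was itself counted. In the case of one more pair from this class, the difference in the conductor-like model of acetonitrile can be put equal to the one in the gas phase, a rule that is off by 0.7 kcal/mol or less eight times out of ten; of the 57 ranked pairs the ranking survives in 43; single reaction energies are shifted at least twice as much, 5.8 kcal/mol against 0.4 kcal/mol in the median; whether the continuum model is right in itself, these counts do not say. This pair's own difference changes by 0.3 kcal/mol between the two settings, within the rule's 0.7 kcal/mol; in the gas phase the lower reaction energy belongs to the phenyl member; in the conductor-like model of acetonitrile the call is too close.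

How often such an estimate holds was counted on some computed cases of the class; for further cases it may hold less often.

With the geometries unchanged, a better level, ωB97M-V/def2-TZVP, gives gas-phase reaction energies of +1.9 kcal/mol for the 4-cyanophenyl member and +0.7 kcal/mol for the phenyl member. In acetonitrile that makes -4.5 kcal/mol for the 4-cyanophenyl member, which is downhill, not uphill.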